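Look at what sits around the reacting atoms in `C1C[CH:7]1[C:8](=[O:3])[N-:1][Cl:6]>>C1C[CH:7]1[N:1]=[C:8]=[O:3].[Cl-:6]`. On the left, the carbonyl carbon C8 carries O3, the nitrogen N1 and the ring carbon C7 of a cyclopropyl group. N1 holds Cl6, so the chlorine sits on the atom that bears the formal negative charge. On the right, C7 is bonded to N1, N1 and O3 both sit on C8 in an isocyanate group, and Cl6 stands alone as chloride. So C7-N1 forms, C7-C8 breaks and N1-Cl6 breaks, and C8-N1 rises to a double bond.

The step drawn here, read from left to right, is a Hofmann rearrangement of an N-haloamide anion to an isocyanate and a halide ion.

The forecaster reasoned that these changes should run through one transition state, with the migrating carbon bridging its two neighbours as chloride is pushed off. The forecaster judged the cyclopropyl group a good migrating group. It reasoned that bond making and bond breaking in step should hold the barrier down, but that moving a strong carbon-carbon bond should still cost something. The forecaster argued that exchanging a carbon-carbon bond and a weak nitrogen-chlorine bond for a strong carbon-nitrogen bond in a cumulene should make the reaction strongly downhill, with a well-solvated chloride released as well.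

Anyone planning around this step wants one number for the barrier, yet one saddle point offers several, depending on what is counted. So a starting convention comes first. What follows is electronic energy at ωB97M-V/def2-TZVP on geometries from B3LYP-D3(BJ)/ma-def2-SVP (with p functions on hydrogen) in a conductor-like polarizable continuum model of water wherever nothing else is named, with each barrier counted from the reactant at its lowest located minimum; the geometries were optimised in that medium too. The calculation finds a 24.2 kcal/mol barrier in electronic energy above the reactant at its lowest located minimum at ωB97M-V/def2-TZVP//B3LYP-D3(BJ)/ma-def2-SVP (with p functions on hydrogen) in a conductor-like polarizable continuum model of water. On the height of the climb, the blind forecast of 22.0 kcal/mol for the barrier in electronic energy above the reactant at its lowest located minimum at ωB97M-V/def2-TZVP//B3LYP-D3(BJ)/ma-def2-SVP (with p functions on hydrogen) in a conductor-like polarizable continuum model of water was 2.2 kcal/mol too low.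

Now the kinds of energy, one at a time. Zero-point energy is the vibrational energy that a molecule keeps even in its lowest vibrational state. With that term included, the step shows a 22.4 kcal/mol barrier in electronic energy with zero-point energy above the reactant at its lowest located minimum at ωB97M-V/def2-TZVP//B3LYP-D3(BJ)/ma-def2-SVP (with p functions on hydrogen) in a conductor-like polarizable continuum model of water. Enthalpy comes next, with a 22.7 kcal/mol barrier in enthalpy above the reactant at its lowest located minimum at ωB97M-V/def2-TZVP//B3LYP-D3(BJ)/ma-def2-SVP (with p functions on hydrogen) in a conductor-like polarizable continuum model of water. Free energy brings a 21.8 kcal/mol barrier in free energy (harmonic, 1 atm) above the reactant at its lowest located minimum at ωB97M-V/def2-TZVP//B3LYP-D3(BJ)/ma-def2-SVP (with p functions on hydrogen) in a conductor-like polarizable continuum model of water. The treatment of the low modes gives a 21.8 kcal/mol barrier in free energy (low modes after Grimme, 1 atm) above the reactant at its lowest located minimum at ωB97M-V/def2-TZVP//B3LYP-D3(BJ)/ma-def2-SVP (with p functions on hydrogen) in a conductor-like polarizable continuum model of water. Changing the standard state gives a 21.8 kcal/mol barrier in free energy (harmonic, 1 M) above the reactant at its lowest located minimum at ωB97M-V/def2-TZVP//B3LYP-D3(BJ)/ma-def2-SVP (with p functions on hydrogen) in a conductor-like polarizable continuum model of water. With both changes in place, the step has a 21.8 kcal/mol barrier in free energy (low modes after Grimme, 1 M) above the reactant at its lowest located minimum at ωB97M-V/def2-TZVP//B3LYP-D3(BJ)/ma-def2-SVP (with p functions on hydrogen) in a conductor-like polarizable continuum model of water.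

What about the method itself? The structures can stay as they are while the energy is worked out in other ways. On the geometries optimised at B3LYP-D3(BJ)/ma-def2-SVP (with p functions on hydrogen), the saddle point's and those of the minima on both sides, the barrier in electronic energy above the reactant at its lowest located minimum in a conductor-like polarizable continuum model of water comes to 17.0 kcal/mol at B3LYP-D3(BJ)/ma-def2-SVP (with p functions on hydrogen), 19.3 kcal/mol at B3LYP-D3(BJ)/def2-TZVP, 24.9 kcal/mol at M06-2X/def2-TZVP, 23.2 kcal/mol at ωB97X-D/def2-TZVP and 24.2 kcal/mol at ωB97M-V/def2-TZVP.

The surroundings come last. Going from the gas phase to a conductor-like polarizable continuum model of dichloromethane at B3LYP-D3(BJ)/ma-def2-SVP (with p functions on hydrogen), both on the geometries optimised in a conductor-like polarizable continuum model of water, in electronic energy, lowers the barrier, counted from the reactant at its lowest located minimum, by 6.1 kcal/mol. Going from the gas phase to a conductor-like polarizable continuum model of acetonitrile at B3LYP-D3(BJ)/ma-def2-SVP (with p functions on hydrogen), both on the geometries optimised in a conductor-like polarizable continuum model of water, in electronic energy, lowers the barrier, counted from the reactant at its lowest located minimum, by 7.0 kcal/mol. Going from the gas phase to a conductor-like polarizable continuum model of water at B3LYP-D3(BJ)/ma-def2-SVP (with p functions on hydrogen), both on the geometries optimised in a conductor-like polarizable continuum model of water, in electronic energy, lowers the barrier, counted from the reactant at its lowest located minimum, by 7.2 kcal/mol.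

Where does the step lead? The path ends with a reaction energy of -36.4 kcal/mol in electronic energy between the minima at the two ends of the path at ωB97M-V/def2-TZVP//B3LYP-D3(BJ)/ma-def2-SVP (with p functions on hydrogen) in a conductor-like polarizable continuum model of water. The geometry's own method gives a reaction energy of -44.8 kcal/mol in electronic energy between the minima at the two ends of the path at B3LYP-D3(BJ)/ma-def2-SVP (with p functions on hydrogen) in a conductor-like polarizable continuum model of water. The step also has a reaction energy of -31.8 kcal/mol in electronic energy between the separate, relaxed molecules of the two sides at ωB97M-V/def2-TZVP//B3LYP-D3(BJ)/ma-def2-SVP (with p functions on hydrogen) in a conductor-like polarizable continuum model of water. The blind forecast of -40.0 kcal/mol for the reaction energy in electronic energy between the separate, relaxed molecules of the two sides at ωB97M-V/def2-TZVP//B3LYP-D3(BJ)/ma-def2-SVP (with p functions on hydrogen) in a conductor-like polarizable continuum model of water was 8.2 kcal/mol too low.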